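`CC[C:8](C)=[C:7]=O.COC(=O)OC[CH:4]=[O:3]>>CC[C@@:8]1(C)[C:7](=O)[O:3][C@@H:4]1COC(=O)OC`

`CO[C:8](C)=[C:7]=O.COC(=O)OC[CH:4]=[O:3]>>COC(=O)OC[C@@H:4]1[C@@:8](C)(OC)[C:7](=O)[O:3]1`

The two reactions shown share their class: either one, taken from left to right as drawn, is a [2+2] cycloaddition of a ketene with a carbonyl compound to a beta-lactone.

Same in both reactions: the aldehyde on the left-hand side, its C4-O3 double bond at one end and a methyl carbonate on the methylene at the other, and a ketene whose C8 bears one methyl group. Each left-hand side is two molecules; each right-hand side is one, the beta-lactone. Its ring has four atoms. Going round it: C8, C7, O3, C4, and back to C8. For both members, then, the right-hand side has two bonds that the left-hand side lacks: C8-C4 forms, and C7-O3 forms. No atom pair loses its connection outright, but C8-C7 drops to a single bond and C4-O3 drops to a single bond.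

Now the one changed group, the second substituent on C8. The ethyl member has an ethyl group there; the methoxy member has a methoxy group, attached through its oxygen. On the left-hand side it sits on the ketene carbon C8, right on an atom whose bonds change and next to C7. On the right-hand side it sits on the same atom, now a ring carbon, next to both C7 and C4.

At neither level is a structure relaxed again: reactants and products stand as optimised at B3LYP-D3(BJ)/def2-SVP; a difference of 1.0 kcal/mol or less is too close to call; above that, the lower reaction energy is the more negative or less positive one; what is compared throughout is the electronic reaction energy in the gas phase; right-hand side less left-hand side, taken between the separate, relaxed molecules of the two sides: that is either member's reaction energy.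

At B3LYP-D3(BJ)/def2-SVP the reaction energy of the ethyl member is -37.1 kcal/mol and that of the methoxy member -43.4 kcal/mol, so that the methoxy member lies 6.3 kcal/mol lower.

The ethyl member's reaction energy at B3LYP-D3(BJ)/def2-TZVP amounts to -30.2 kcal/mol, the methoxy member's to -36.2 kcal/mol; the difference comes to 6.0 kcal/mol, and the lower value belongs to the methoxy member.

The difference, the methoxy member's reaction energy less the ethyl member's, is itself a reaction energy: that of a formal exchange, the methoxy member's reaction run forwards and the ethyl member's run backwards.

The shifts from B3LYP-D3(BJ)/def2-SVP to B3LYP-D3(BJ)/def2-TZVP are +6.9 kcal/mol (the ethyl member) and +7.2 kcal/mol (the methoxy member); that takes the difference from -6.3 kcal/mol to -6.0 kcal/mol: a change of 0.3 kcal/mol.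

The count for this class covers 461 pairs built from 357 reactions: one reaction energy shifts by 6.2 kcal/mol and a pair's difference by 0.4 kcal/mol (median sizes); in eight pairs out of ten the difference changes by 1.1 kcal/mol at most; a lower member can be named at B3LYP-D3(BJ)/def2-SVP in 393 pairs: at B3LYP-D3(BJ)/def2-TZVP the same member is lower in 382, the other in none, and the call is too close in 11; this pair was itself counted for the class.

On a further pair from this class, take the difference as it stands at B3LYP-D3(BJ)/def2-SVP and use that value at B3LYP-D3(BJ)/def2-TZVP: eight pairs out of ten stay within 1.1 kcal/mol; the lower member stays the lower in 382 of 393 pairs that can be ranked; one reaction energy alone shifts by 6.2 kcal/mol in the median, at least double the 0.4 kcal/mol of a difference; the 1.1 kcal/mol reflects how the differences scatter, not how accurate either level is.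

For this pair the rule is off by 0.3 kcal/mol, a miss within the 1.1 kcal/mol that covers eight pairs in ten; at B3LYP-D3(BJ)/def2-SVP as at B3LYP-D3(BJ)/def2-TZVP, the lower reaction energy belongs to the methoxy member.

How often such an estimate holds was counted on some computed cases of the class; for further cases it may hold less often.

The reaction energies are better taken from ωB97M-V/def2-TZVP, which on the same geometries gives -37.8 kcal/mol for the ethyl member and -44.0 kcal/mol for the methoxy member.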